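Notes to self on the step `Br[C:7]#[N+:4][O-:6].C[C:1]1=[CH:8]C1>>C[C@:1]12C[C@H:8]1[C:7](Br)=[N:4][O:6]2`. Start with who sits where. In `Br[C:7]#[N+:4][O-:6]` the carbon C7 carries a bromine and is joined to N4, which bears the formal positive charge, and O6 at the other end bears the negative one. In `C[C:1]1=[CH:8]C1` the ring carbon C1 carries a methyl group, its neighbour C8 carries a hydrogen, and both sit in a three-membered ring with one methylene. Two new bonds are needed: C7-C8 forms and O6-C1 forms. The product `C[C@]12C[C@H]1C(Br)=NO2` then has a new five-membered ring sharing an edge with the old three-membered one.

Before any number, the outside view. The forecaster reasoned that the double bond inside the small ring sits very high in energy, which it thought would help overlap with the other partner. It expected the barrier to lie well below that of an ordinary alkene. The forecaster argued that going from the unsaturated to the saturated small ring should add to the usual gain from turning two pi bonds into two sigma bonds, so it expected a very negative reaction energy.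

Convention for what comes next: unless something else is named, an energy here is an electronic energy at ωB97M-V/def2-TZVP on geometries from B3LYP-D3(BJ)/def2-SVP in the gas phase, and a barrier is counted from the separated molecules. With that zero, the calculation gives a 7.6 kcal/mol barrier in electronic energy above the separated molecules at ωB97M-V/def2-TZVP//B3LYP-D3(BJ)/def2-SVP in the gas phase. On the height of the saddle point, the blind forecast of 7.0 kcal/mol for the barrier in electronic energy above the separated molecules at ωB97M-V/def2-TZVP//B3LYP-D3(BJ)/def2-SVP in the gas phase came out 0.6 kcal/mol too low, which counts as a hit. The other end of the step comes out with a reaction energy of -83.0 kcal/mol in electronic energy between the separate, relaxed molecules of the two sides at ωB97M-V/def2-TZVP//B3LYP-D3(BJ)/def2-SVP in the gas phase. The blind forecast of -66.0 kcal/mol for the reaction energy in electronic energy between the separate, relaxed molecules of the two sides at ωB97M-V/def2-TZVP//B3LYP-D3(BJ)/def2-SVP in the gas phase came out 17.0 kcal/mol too high.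

Now the question of where the count starts. The two partners can meet in a complex ahead of the saddle point, and with that as starting point one finds an 11.4 kcal/mol barrier in electronic energy above the complex of the two partners at ωB97M-V/def2-TZVP//B3LYP-D3(BJ)/def2-SVP in the gas phase. At the level of the geometries themselves, counted from the complex of the two partners the barrier in electronic energy at B3LYP-D3(BJ)/def2-SVP in the gas phase is 5.3 kcal/mol higher than counted from the separated molecules. One caution: in a basis of this size each partner borrows the other's basis functions once the two are close, which lowers the complex and the transition state by a few kcal/mol against the separated molecules (basis-set superposition).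

Next, same geometries with other levels. Side by side, the barrier in electronic energy above the separated molecules in the gas phase, always with the saddle point and the minima on both sides as optimised at B3LYP-D3(BJ)/def2-SVP, comes to 3.4 kcal/mol at B3LYP-D3(BJ)/def2-SVP, 5.0 kcal/mol at B3LYP-D3(BJ)/def2-TZVP, 7.4 kcal/mol at ωB97X-D/def2-SVP, 9.4 kcal/mol at ωB97X-D/def2-TZVP and 7.6 kcal/mol at ωB97M-V/def2-TZVP. Changing the basis alone, going from B3LYP-D3(BJ)/def2-SVP to B3LYP-D3(BJ)/def2-TZVP//B3LYP-D3(BJ)/def2-SVP, in electronic energy in the gas phase, raises the barrier, counted from the separated molecules, by 1.6 kcal/mol. Changing the functional alone, going from B3LYP-D3(BJ)/def2-SVP to ωB97X-D/def2-SVP//B3LYP-D3(BJ)/def2-SVP, in electronic energy in the gas phase, raises the barrier, counted from the separated molecules, by 4.0 kcal/mol. With both changed, going from B3LYP-D3(BJ)/def2-SVP to ωB97X-D/def2-TZVP//B3LYP-D3(BJ)/def2-SVP, in electronic energy in the gas phase, raises the barrier, counted from the separated molecules, by 6.0 kcal/mol.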